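Five atoms make up the ring in which the bonds change in `C/[N:1]=[N+:9](\C)[N-:5]C(=O)C(F)(F)F.C/[CH:6]=[CH:4]/CC#N>>C[N:1]1[N:9](C)[N:5](C(=O)C(F)(F)F)[C@H:4](CC#N)[C@H:6]1C`. As drawn, from left to right, this step is a 1,3-dipolar cycloaddition of an azimine to an alkene. N1, N9 and N5 come from the azimine `C/[N:1]=[N+:9](\C)[N-:5]C(=O)C(F)(F)F`, C4 and C6 from the alkene `C/[CH:6]=[CH:4]/CC#N`. In the azimine, N1 carries a methyl group and is drawn with a double bond to N9. N9 carries another methyl group and the formal positive charge. N5 carries the formal negative charge and the trifluoroacetyl group. In the alkene, C6 carries a methyl group and C4 a cyanomethyl group, and the two carbons are joined by the double bond.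

Two bonds form, N1-C6 and N5-C4. N1-N9 drops to a single bond, and C6-C4 drops to a single bond. The product `C[C@@H:6]1[C@@H:4](CC#N)[N:5](C(=O)C(F)(F)F)[N:9](C)[N:1]1C` holds a five-membered ring with three nitrogen atoms in a row and no formal charges. In that ring N9 is bonded to N1 and N5, N1 to C6, N5 to C4, and C4 to C6. C4 bears the cyanomethyl group and C6 the methyl group, N1 and N9 each bear a methyl group, and N5 bears the trifluoroacetyl group, all outside the ring. Both ring carbons are drawn with a defined configuration. The methyl group on C6 is the reference group for the shape of the transition state, which is exo.

From here on, barriers are counted from the complex of the two partners; unless something else is named they are given in electronic energy, in the gas phase, at B3LYP-D3(BJ)/def2-SVP. The charges are IAO charges and the bond orders are of Wiberg's kind, in the IAO basis. The atoms to look at are N1 and C6, then N5 and C4. 2% into the stretch of the path in which the bonds change, the electronic energy at B3LYP-D3(BJ)/def2-SVP in the gas phase stands at 6.2 kcal/mol above the complex of the two partners; N1-C6 is 2.57 Å long (bond order 0.07), N5-C4 is 2.64 Å long (0.05).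

Where on the path does the transition state lie? The transition state lies at 53% of the stretch of the path in which the bonds change, and judged by how far the bond changes have come, the transition state is central. How high does it stand? The calculation gives a barrier in electronic energy above the complex of the two partners at B3LYP-D3(BJ)/def2-SVP in the gas phase that comes to 15.8 kcal/mol. Beside it stands a barrier in electronic energy above the complex of the two partners at ωB97M-V/def2-TZVP//B3LYP-D3(BJ)/def2-SVP in the gas phase that comes to 20.1 kcal/mol. How long are N1-C6 and N5-C4 at that height? 53% into the stretch of the path in which the bonds change, the electronic energy at B3LYP-D3(BJ)/def2-SVP in the gas phase stands at 15.8 kcal/mol above the complex of the two partners; N1-C6 is 2.03 Å long (bond order 0.46), N5-C4 is 2.10 Å long (0.38). The path runs in one stage.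

Once more the atoms to look at are N1, C6, N5 and C4. 96% into the stretch of the path in which the bonds change, the electronic energy at B3LYP-D3(BJ)/def2-SVP in the gas phase stands at 9.8 kcal/mol below the complex of the two partners; N1-C6 is 1.55 Å long (bond order 0.93), N5-C4 is 1.61 Å long (0.86). At 96% of that stretch the path is not yet at its end: the energy there lies 20.3 kcal/mol above the minimum at the product end of the path. The step has a reaction energy of -30.1 kcal/mol in electronic energy between the minima at the two ends of the path at B3LYP-D3(BJ)/def2-SVP in the gas phase.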